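As drawn, the step is `COC(OC)/[CH:2]=[CH:8]/[CH2:1][O:3][C:5](C)=[CH2:4]>>COC(OC)[C@@H:2]([CH2:4][C:5](C)=[O:3])[CH:8]=[CH2:1]`. The step drawn here, read from left to right, is a Claisen-type [3,3]-sigmatropic rearrangement of an allyl vinyl or allyl aryl ether, sulfide or amine. C2 carries the one group on the allyl part of the reactant that is not hydrogen: a dimethoxymethyl group, whose carbon bears two methoxy groups and a hydrogen. No bond of that group changes in the step. C2 also bears a hydrogen and is joined by a double bond, drawn trans, to C8. C8 bears one hydrogen and is bonded to C1, a methylene carbon that links it to the ether oxygen O3. O3 is bonded also to C5, which carries a methyl group and is joined by a double bond to C4, a terminal methylene carbon. The six reacting atoms thus lie along an open chain, C2, C8, C1, O3, C5 and C4, whose two ends are unbonded in the reactant. C4-C2 forms, joining those two ends, and O3-C1 breaks, dividing the chain between C1 and O3. C5-O3 rises to a double bond and C1-C8 rises to a double bond, while C4-C5 drops to a single bond and C8-C2 drops to a single bond. At the saddle point the reacting atoms form a ring of six atoms, a chair. The product is an open-chain ketone with a new carbonyl group at C5 and a new terminal vinyl group of C8 and C1. C2 is now a stereocentre, drawn with a defined configuration, and bears hydrogen, the dimethoxymethyl group, that vinyl group and the methylene carbon C4. Geometries from B3LYP-D3(BJ)/def2-SVP; on them electronic energies in the gas phase, barriers from the reactant at its lowest located minimum. This step's barrier is 30.4 kcal/mol at B3LYP/def2-SVP and 25.3 kcal/mol at B3LYP-D3(BJ)/def2-SVP: it moves by -5.1 kcal/mol. Eight of ten of the 2,091 steps of its class computed alike show a move between -5.2 kcal/mol and -1.6 kcal/mol, with a median of -3.3 kcal/mol: this step lies inside that span. What to allow for on a next step of this class computed alike: 1.9 kcal/mol around the barrier at B3LYP/def2-SVP with the class's median added, as in eight of ten or more of these steps. This step's own sum, 27.1 kcal/mol, misses its barrier at B3LYP-D3(BJ)/def2-SVP by 1.8 kcal/mol: within the allowance.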